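What would somebody think on seeing `C[CH2:4][N:3](C)[C:9](C)=[C:5](C)C` beside `CCC(C)(C)/C(C)=N/C`? The forecaster pictured an ethyl group that would shift from the nitrogen to the far carbon of the double bond. It reasoned that the migrating carbon would have to bridge both termini in a small ring of reacting atoms.

What do the drawn structures show? In the reactant, C4 is the methylene carbon of the ethyl group on N3. In the product, C4 is bonded to C5. So C4-N3 breaks and C5-C4 forms. C5-C9 drops to a single bond, and C9-N3 rises to a double bond. The reacting atoms N3, C9, C5 and C4 make a ring of four at the saddle point.

How high did the forecaster think the barrier would be? The forecaster argued that the migrating carbon could not keep good overlap with both termini at once. It reasoned that the saddle point would therefore be costly to reach, and it expected a barrier above that of a rearrangement through a six-atom ring.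

What lengths did it expect? The forecaster thought that C5, which would become quaternary, should give a long forming bond. It reasoned that the nitrogen would help the bond to C4 stretch, so it expected a moderately stretched breaking bond. With one long and one moderately stretched bond, the forecaster judged that the transition state should be central.

What does the saddle point look like in the calculation? Its geometry has lengths of 2.14 Å for C4-N3 and 2.50 Å for C5-C4 at the transition state.

What do bond order and charge mean here? In what comes next, charges are IAO charges and bond orders are Wiberg bond orders in the IAO basis, at B3LYP-D3(BJ)/def2-SVP on the data set's geometries. The calculation gives a bond order of 0.43 for C4-N3 at the transition state and a bond order of 0.36 for C5-C4. The two bonds of the frame show a bond order of 1.25 for C5-C9 and a bond order of 1.60 for C9-N3.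

How far has each changing bond come? On each bond's share: C4-N3 has made 58% of its change in bond order, and C5-C4 has made 36% of its change in bond order. C4-N3 is further along than C5-C4 at the transition state. For the pair, the two forming and breaking bonds have made 47% of their change in bond order on average at the transition state.

Where does the charge sit? The calculation puts -0.15 e on C4, -0.12 e on C5 and -0.25 e on N3.

How are the energies counted? For all of them, the level is B3LYP-D3/TZVP in the gas phase and the energies are given in electronic energy, unless something else is named; a barrier is counted from the reactant as the data set optimised it on its own. Bond orders and charges are ours, at B3LYP-D3(BJ)/def2-SVP on the geometries of the RGD1 data set; the energies are that set's own, at B3LYP-D3/TZVP; the set assigned the saddle point to this reaction with a trained classifier, and it reports no path followed from it at a DFT level. The data set lists this step in the opposite direction: the side told here as the reactant is the one that it lists as the product, and the barrier told here is counted from the data set's own energies of the saddle point and of that side.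

How high is the barrier? The calculation gives a barrier of 77.4 kcal/mol in electronic energy at B3LYP-D3/TZVP in the gas phase (above the reactant as the data set optimised it on its own).

What separates the two sides? The calculation gives a -11.5 kcal/mol reaction energy in electronic energy at B3LYP-D3/TZVP in the gas phase (between the molecules of the two sides, each as the data set optimised it on its own).

And the way back? For the reverse reaction the calculation gives an 88.9 kcal/mol reverse barrier in electronic energy at B3LYP-D3/TZVP in the gas phase (above the product as the data set optimised it on its own).

What became of the forecast? On the barrier: the blind forecast of 47.0 kcal/mol for the barrier in electronic energy at B3LYP-D3/TZVP in the gas phase (above the reactant as the data set optimised it on its own) was 30.4 kcal/mol too low.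

On the breaking bond: the blind forecast of 2.05 Å for C4-N3 at the transition state was 0.09 Å too short, which counts as a hit.

On the forming bond: the forecast of 2.35 Å for C5-C4 was 0.15 Å too short, which counts as a hit.

On the position of the saddle point: the blind forecast that the transition state would be central holds: the transition state is central.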